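`Cl/[CH:1]=[CH:6]/[CH:3]=[CH2:4].CO[C:8]1=[CH:2]CCC1=O`

The diene `[CH2:4]=[CH:3]/[CH:6]=[CH:1]/Cl` carries a chlorine on C1, and its other end, C4, is a methylene end. Its partner is a five-membered ring ketone with a ring double bond between C2 and C8. C2 bears one hydrogen. C8 stands next to the carbonyl carbon and carries the group that is varied: a methoxy group in `COC1=CCCC1=O`, a methyl group in `CC1=CCCC1=O`. Nothing else differs between the two pairs of reactants.

For the methoxy member the reaction is `Cl/[CH:1]=[CH:6]/[CH:3]=[CH2:4].CO[C:8]1=[CH:2]CCC1=O>>CO[C@:8]12C(=O)CC[C@H:2]1[CH2:4][CH:3]=[CH:6][C@H:1]2Cl`, and the methyl member is drawn in the same way with its own group on C8. Two new bonds form, C4-C2 and C1-C8, and a new six-membered ring closes. C3-C6 rises to a double bond, while C4-C3, C6-C1 and C2-C8 each drop to a single bond. The varied group therefore stands directly on an atom that gains a bond. C1-C8 joins the carbon with the chlorine to the carbon with the varied group, whereas C4-C2 joins the methylene end to the ring carbon with the hydrogen.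

This leaves several questions open. What does the swap of methyl for methoxy do to the barrier? How far has each new bond come at the saddle point? Where does the step end?

The barrier comes first, and for all the energies here, the level is ωB97M-V/def2-TZVP//B3LYP-D3(BJ)/def2-SVP in the gas phase and the energies are given in electronic energy, unless something else is named; a barrier is counted from the separated molecules. Going from the methyl member to the methoxy member lowers the barrier in electronic energy above the separated molecules at ωB97M-V/def2-TZVP//B3LYP-D3(BJ)/def2-SVP in the gas phase by 1.8 kcal/mol, from 21.1 kcal/mol to 19.3 kcal/mol.

Now the saddle point of each member, and the progress of its bonds; here by bond order is meant the Wiberg bond order in the IAO basis, at B3LYP-D3(BJ)/def2-SVP. The bond to ask about at once is the one that ends on the carbon with the varied group. For this bond, the share of its change in bond order that C1-C8 has made at the transition state of the methoxy member, 15%, is smaller than that at the transition state of the methyl member, 22%.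

What about C4-C2, at the other end of the ring double bond, and the mean of the two forming bonds? The two members are about the same in the mean share of their change in bond order that the two forming bonds have made and the share of its change in bond order that C4-C2 has made, all at the transition state.

Inside each member, which new bond has come further? C4-C2 is further along than C1-C8 at the transition state of the methyl member, and at the transition state of the methoxy member, C4-C2 is further along than C1-C8.

How evenly do the two new bonds grow? The synchronicity at the transition state of the methyl member, 0.63, is larger than that at the transition state of the methoxy member, 0.46.

Where on the path do the saddle points stand? In the calculation, the transition state is early in both members.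

And where does the step end? The reaction energy in electronic energy between the separate, relaxed molecules of the two sides at ωB97M-V/def2-TZVP//B3LYP-D3(BJ)/def2-SVP in the gas phase for the methoxy member, -36.1 kcal/mol, is higher than that for the methyl member, -38.5 kcal/mol.

A closing look at the two barriers: the barrier in electronic energy above the separated molecules at B3LYP-D3(BJ)/def2-SVP in the gas phase for the methyl member, 13.3 kcal/mol, is higher than that for the methoxy member, 9.2 kcal/mol.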